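Exam question: for `FC(F)[C:8]#[N+:1][S-:4].CC[CH:5]=[C:3](C)C>>CC[C@@H:5]1[S:4][N:1]=[C:8](C(F)F)[C:3]1(C)C`, read from left to right, where does the transition state lie and how high is the barrier?

Start with the nitrile sulfide, `FC(F)[C:8]#[N+:1][S-:4]`. C8 carries the difluoromethyl group and is joined to N1 by a triple bond as drawn. N1 carries the formal positive charge and is joined to S4, which carries the formal negative charge and has no other substituent. In the alkene, `CC[CH:5]=[C:3](C)C`, a double bond joins C3 and C5. C3 carries two methyl groups and no hydrogen; C5 carries an ethyl group and one hydrogen.

The drawn product, `CC[C@@H:5]1[S:4][N:1]=[C:8](C(F)F)[C:3]1(C)C`, links C8 to C3 and S4 to C5. Its C3 is a quaternary carbon with both methyl groups, bonded to C8 with the difluoromethyl group, and its C5 holds the ethyl group and is bonded to S4. The product is a five-membered ring of one sulfur, one nitrogen and three carbons, and it carries no formal charges.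

Two bonds form, C8-C3 and S4-C5. C3-C5 drops to a single bond, and C8-N1, triple on the left, stands as a double bond on the right. N1 and S4 remain joined.

The step drawn here, read from left to right, is a 1,3-dipolar cycloaddition of a nitrile sulfide to an alkene.

For the path itself, what follows is electronic energy at B3LYP-D3(BJ)/def2-SVP in the gas phase wherever nothing else is named, with each barrier counted from the complex of the two partners. The bond orders are of Wiberg's kind, in the IAO basis and the charges are IAO charges.

The distances to watch are C8-C3 and S4-C5: 2% into the stretch of the path in which the bonds change, the electronic energy at B3LYP-D3(BJ)/def2-SVP in the gas phase stands at 6.6 kcal/mol above the complex of the two partners; C8-C3 is 2.65 Å long (bond order 0.06), S4-C5 is 3.09 Å long (0.05).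

Where does the transition state lie on the path that forms C8-C3 and S4-C5? The transition state comes at 26% of the stretch of the path in which the bonds change. Judged by how far the bond changes have come, the transition state is early. Along the path the bonds change in one stage.

How high is the barrier on the way to C8-C3 and S4-C5? The calculation gives a 10.2 kcal/mol barrier in electronic energy above the complex of the two partners at B3LYP-D3(BJ)/def2-SVP in the gas phase. Beside it stands a 13.7 kcal/mol barrier in electronic energy above the complex of the two partners at ωB97M-V/def2-TZVP//B3LYP-D3(BJ)/def2-SVP in the gas phase.

Look again at C8-C3 and S4-C5: 76% into the stretch of the path in which the bonds change, the electronic energy at B3LYP-D3(BJ)/def2-SVP in the gas phase stands at 17.2 kcal/mol below the complex of the two partners; C8-C3 is 1.60 Å long (bond order 0.90), S4-C5 is 2.48 Å long (0.74). The point at 76% of that stretch is not the path's end: its energy stands 27.3 kcal/mol above the minimum at the product end of the path. For the step as drawn, the calculation finds a reaction energy in electronic energy between the minima at the two ends of the path at B3LYP-D3(BJ)/def2-SVP in the gas phase that comes to -44.5 kcal/mol. B3LYP-D3(BJ)/def2-SVP puts this step's reaction energy too high: on the same geometries ωB97M-V/def2-TZVP gives -55.4 kcal/mol.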